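What sits at the reacting atoms? In `[CH2:2]=[N+:8]=[N-:6]`, diazomethane, C2 bears two hydrogens and is otherwise bonded only to N8. N8 carries the formal plus charge, and N6, at the end of the chain, carries the formal minus charge. In `Clc1cccc([C:7]#[N:9])c1`, C7 is the carbon of a cyano group, bonded to a benzene ring. Chlorine stands on that ring meta to the cyano group, and both ring carbons next to the one bearing C7 carry hydrogen. N9, at the end of the cyano group, bears no substituent. The whole step, as drawn, is `[CH2:2]=[N+:8]=[N-:6].Clc1cccc([C:7]#[N:9])c1>>Clc1cccc([C:7]2=[N:9][N:6]=[N:8][CH2:2]2)c1`. The step drawn here, read from left to right, is a 1,3-dipolar cycloaddition of a diazo compound to a nitrile.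

Which atoms gain new partners? Two bonds form: C2-C7, between the carbon of the diazo compound and the cyano carbon, and N6-N9, between the terminal nitrogen of the diazo compound and the cyano nitrogen. Every atom of both molecules is present in the product.

What becomes of the bonds already there? C2-N8 drops to a single bond. C7-N9 drops to a double bond. N8-N6 is drawn as a double bond on each side of the arrow.

What shape do the reacting atoms take at the saddle point? There C2, N8, N6, N9 and C7 form a ring of five atoms.

What is new in the product? In `Clc1cccc([C:7]2=[N:9][N:6]=[N:8][CH2:2]2)c1`, the two new bonds close a ring of five atoms. C7 now bears C2 as well as the benzene ring, C2 keeps its two hydrogens, and the formal charges on N8 and N6 are gone.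

The geometries come from B3LYP-D3(BJ)/def2-SVP; the barriers, electronic energies in the gas phase, count from the separated molecules. Between B3LYP-D3(BJ)/def2-SVP and B3LYP-D3(BJ)/def2-TZVP this step's barrier moves by +2.6 kcal/mol: from 17.3 kcal/mol to 19.9 kcal/mol. Over 44 steps of the class, computed alike, that change has a median of +3.0 kcal/mol; its middle eight tenths run from +2.3 kcal/mol to +5.6 kcal/mol: this step lies inside that span. Add the class's median to a barrier at B3LYP-D3(BJ)/def2-SVP: in eight of ten or more of these steps the sum lay within 2.6 kcal/mol of the barrier at B3LYP-D3(BJ)/def2-TZVP; on a next step of the class allow for as much. This step's own sum, 20.3 kcal/mol, misses its barrier at B3LYP-D3(BJ)/def2-TZVP by 0.4 kcal/mol: within the allowance; without the median added the miss is 2.6 kcal/mol; this step is itself among the 44 steps counted.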